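`NC(=O)c1ccc(N2C[C@H:1]3C[C@@H:5](C2)[N:7]3[C:6]([CH:2]=[CH2:3])=[O:4])nc1Oc1ccc(Oc2ccccc2)cc1`

The moving part is the bond C6-N7, which joins the carbonyl carbon of a propenoyl group to the bridging nitrogen of a bicyclic diamine: `NC(=O)c1ccc(N2C[C@H:1]3C[C@@H:5](C2)[N:7]3[C:6]([CH:2]=[CH2:3])=[O:4])nc1Oc1ccc(Oc2ccccc2)cc1`. The step is a rotation around the bond from carbon to nitrogen in a tertiary amide. N7 belongs at once to a four-membered ring and a six-membered ring, and its two ring neighbours, C1 and C5, are the bridgehead carbons of the cage. C1 and C5 are tied to each other through a single methylene bridge, and each also carries a methylene group leading to the second ring nitrogen. That nitrogen bears a pyridine ring with a carboxamide group and a phenoxyphenoxy group, at the far end of the cage from the turning bond. On the acyl side, C6 carries O4 and the alkene carbon C2, and C2 is doubly bonded to the terminal carbon C3. Both geometries and energies were obtained with OrbMol v2, which is a neural network potential. The drawing leaves several questions open. Which bridgehead carbon lies on the side of O4 at each end of the turn? What happens to C6-N7 and to C6-O4 on the way over? Does N7 keep its pyramid? Does the alkene stay still on its own axis, or does it join in? How much energy does the passage cost?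

The side of O4 is held by C1 in the starting form and by C5 in the final form. The dihedral angle O4-C6-N7-C5 is about 140° in the starting form, 50° at the top of the barrier and about -20° in the final form. The dihedral angle O4-C6-N7-C1 reads -57° at the top of the barrier, against about 25° in the starting form and about -145° in the final form. At the top of the barrier C1 and C5 straddle the carbonyl plane and lean toward O4. The bonds at the carbonyl carbon come next. In the starting form C6-N7 is 1.38 Å, at the top of the barrier 1.43 Å, in the final form 1.37 Å. At the top of the barrier C6-O4 stands at 1.21 Å; it is 1.22 Å in the starting form and 1.22 Å in the final form. The geometry at the bridging nitrogen follows from its three bonds, to C1, C5 and C6. The sum of the three bond angles at N7 reads about 330° at the top of the barrier, against 338° in the starting form and 342° in the final form. The alkene has its own axis, the bond C2-C6. The departure from flat about C2-C6 reads about 0° at the top of the barrier, against about 35° in the starting form and about 35° in the final form. A turn about C2-C6 comes with the motion.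

The energies come at the end of the walk. The scale is gas-phase electronic energy, from the starting form, except where stated. The step carries a 13.3 kcal/mol barrier in electronic energy. One initial conformer lies behind the barrier. With thermal terms included, the passage costs 13.9 kcal/mol as the free energy of activation at 298 K and one atmosphere (low modes treated after Grimme). OrbMol v2 was fitted to ωB97M-V/def2-TZVPD. End minus start is 0.0 kcal/mol in electronic energy, too little to call one the lower. The free energy of the step at 298 K comes to 0.2 kcal/mol. Only one of the two ways over the top was followed.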